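`C[C:8](C[C:3](O)=[O:4])=[C:7](N)N`

Four atoms, C3, O4, C7 and C8, make up the ring in which the bonds change at the saddle point of this step: `C[C:8](C[C:3](O)=[O:4])=[C:7](N)N>>C[C:8]12C[C:3]1(O)[O:4][C:7]2(N)N`. The class of this step gathers steps that start from one molecule, drawn from a public data set and recomputed at one level, in each of which, as here, a carbon-carbon bond forms, a carbon-oxygen bond forms, a carbon-carbon double bond becomes a single bond and a carbon-oxygen double bond becomes a single bond. In the steps of one class the same bonds change and the same ones share an atom; the members have at most 9 non-hydrogen atoms.

The starting material is an open-chain carboxylic acid, and its acid carbon C3 carries a hydroxyl group and the doubly bonded oxygen O4. A methylene group links C3 to C8, one end of a carbon-carbon double bond. C8 also carries a methyl group. C7, the other end of that double bond, carries two amino groups. The step joins the acid group to the alkene within the one molecule: C3-C8 forms, C7-O4 forms, C7-C8 drops to a single bond and C3-O4 drops to a single bond. In the product, two rings share the new C3-C8 bond: one closes through the methylene carbon, the other through O4 and C7. C3 now bears its hydroxyl group, O4, the methylene carbon and C8. O4 is a ring oxygen between C3 and C7. C7 bears its two amino groups, O4 and C8, and C8 bears the methyl group, the methylene carbon, C3 and C7.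

The two barriers are taken from the minimum at the reactant end of the path; one level serves throughout, B3LYP-D3(BJ)/def2-SVP in the gas phase, for geometries and harmonic frequencies too; in this class one molecule passes through the saddle point. A barrier with zero-point energy is the electronic barrier plus the change in the energy that vibrations retain at absolute zero. In electronic energy the barrier is 57.1 kcal/mol, with zero-point energy 55.5 kcal/mol: this step's correction comes to -1.6 kcal/mol. Counted over 107 of the class's steps, the correction has a median of -1.6 kcal/mol; the middle four fifths reach from -2.5 kcal/mol to -1.0 kcal/mol; the step told here lies inside that range. To estimate a further step of this class, take 1.6 kcal/mol off its electronic barrier and expect to be within 0.9 kcal/mol, as for at least four in five counted steps. On this step the rule predicts 55.5 kcal/mol, the calculation finds 55.5 kcal/mol, 0.0 kcal/mol away, inside the margin.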